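The drawn structures settle which groups stand at the reacting atoms: `F/[CH:5]=[CH:1]/[CH:6]=[CH2:7].Fc1cccc([CH:8]=[O:3])c1>>Fc1cccc([C@H:8]2[CH2:7][CH:6]=[CH:1][C@H:5](F)[O:3]2)c1`. In the open-chain molecule, C5 carries a fluorine atom, while C7 is a bare methylene end. In the other molecule, C8 bears O3, one hydrogen and a benzene ring with a fluorine atom at its meta position. The step drawn here, read from left to right, is a hetero-Diels-Alder reaction of a diene with a heterodienophile.

Two new bonds form, C7-C8 and C5-O3, and they close a ring of six atoms in the product. C6-C1 rises to a double bond, C7-C6 drops to a single bond, C1-C5 drops to a single bond, and C8-O3 drops to a single bond. The saddle point and the minima on both sides were optimised at B3LYP-D3(BJ)/def2-SVP, and every other level in this discussion is a single point on those structures. At the saddle point the reacting atoms form a ring of six atoms, and the transition state is exo.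

Three questions stay open. How high is the barrier at the level of the optimisation? How far does the number differ when the dispersion term is left out? And how far does it differ with another basis set, or with another functional as well?

The setting, unless another is named: electronic energy, B3LYP-D3(BJ)/def2-SVP, the gas phase, with a barrier measured from the separated molecules. The calculation places the saddle point at a barrier of 18.5 kcal/mol in electronic energy above the separated molecules at B3LYP-D3(BJ)/def2-SVP in the gas phase. For the whole step it finds a -30.3 kcal/mol reaction energy in electronic energy between the separate, relaxed molecules of the two sides at B3LYP-D3(BJ)/def2-SVP in the gas phase.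

B3LYP/def2-SVP keeps the basis set of the optimisation and leaves out the dispersion term. Here the saddle point stands at a barrier of 26.8 kcal/mol in electronic energy above the separated molecules at B3LYP/def2-SVP//B3LYP-D3(BJ)/def2-SVP in the gas phase. The whole step comes to a -23.9 kcal/mol reaction energy in electronic energy between the separate, relaxed molecules of the two sides at B3LYP/def2-SVP//B3LYP-D3(BJ)/def2-SVP in the gas phase. At B3LYP-D3(BJ)/def2-SVP, in electronic energy, the D3(BJ) dispersion term lowers the barrier, counted from the separated molecules, by 8.3 kcal/mol.

B3LYP-D3(BJ)/def2-TZVP keeps the dispersion term and changes the basis set. The saddle point of this step now stands at a barrier of 22.2 kcal/mol in electronic energy above the separated molecules at B3LYP-D3(BJ)/def2-TZVP//B3LYP-D3(BJ)/def2-SVP in the gas phase. The whole step comes to a -24.3 kcal/mol reaction energy in electronic energy between the separate, relaxed molecules of the two sides at B3LYP-D3(BJ)/def2-TZVP//B3LYP-D3(BJ)/def2-SVP in the gas phase. Going from B3LYP-D3(BJ)/def2-SVP to B3LYP-D3(BJ)/def2-TZVP//B3LYP-D3(BJ)/def2-SVP, in electronic energy in the gas phase, raises the barrier, counted from the separated molecules, by 3.7 kcal/mol.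

M06-2X/def2-TZVP uses that same basis set with another functional. The saddle point stands at a barrier of 22.8 kcal/mol in electronic energy above the separated molecules at M06-2X/def2-TZVP//B3LYP-D3(BJ)/def2-SVP in the gas phase. The whole step comes to a -33.2 kcal/mol reaction energy in electronic energy between the separate, relaxed molecules of the two sides at M06-2X/def2-TZVP//B3LYP-D3(BJ)/def2-SVP in the gas phase. Going from B3LYP-D3(BJ)/def2-SVP to M06-2X/def2-TZVP//B3LYP-D3(BJ)/def2-SVP, in electronic energy in the gas phase, raises the barrier, counted from the separated molecules, by 4.3 kcal/mol.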